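Today you have one pair of starting structures and two ways for them to join: both paths begin from the same two molecules, and what differs is which end of the dipole meets which end of the carbonyl. Here is the pair. One partner is `[CH:7]#[N+:4][S-:6]`, a three-atom dipole with C7 at one end, N4 in the middle and S6 at the other. The second is the ketone `c1ccc([C:3](c2ncco2)=[O:5])cc1`, whose carbonyl joins C3 to O5, and C3 carries a phenyl ring and an oxazole ring.

What do the two ways share? Each product as drawn holds a five-membered ring, and each way makes two new bonds. In each product the carbonyl double bond drops to a single bond, and the C7-N4 triple bond drops to a double bond.

Take one way round, drawn here: `[CH:7]#[N+:4][S-:6].c1ccc([C:3](c2ncco2)=[O:5])cc1>>c1ccc([C@@:3]2(c3ncco3)[CH:7]=[N:4][S:6][O:5]2)cc1`. The dipole carbon goes to the carbonyl carbon: C7-C3 forms, and S6-O5 closes the ring. The carbon to dipole carbon path: this way round is one of two ways in which these two partners could add; calculation alone does not settle which way such partners take in an experiment.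

Now the other way round, the carbon to dipole sulfur path: `[CH:7]#[N+:4][S-:6].c1ccc([C:3](c2ncco2)=[O:5])cc1>>c1ccc([C@@:3]2(c3ncco3)[S:6][N:4]=[CH:7][O:5]2)cc1`. Here the carbonyl carbon goes to the sulfur: S6-C3 forms, and C7-O5 closes the ring. Read the two rings atom by atom and you see the swap: C3, C7, N4, S6, O5 in one, and C3, S6, N4, C7, O5 in the other.

A word on our yardstick for bonds and atoms. Charges are IAO charges and bond orders are Wiberg bond orders in the IAO basis, at B3LYP-D3(BJ)/def2-SVP.

Three questions are open. How far have the new bonds come at each transition state? How high is each barrier? What sets the two transition states apart?

Start with the carbon to dipole carbon path and its two new bonds. C7-C3 stands at 48% of its change in bond order at the transition state of the carbon to dipole carbon path, and S6-O5 stands at 37% of its change in bond order. Now go across to the carbon to dipole sulfur path and ask the same thing. C7-O5 stands at 36% of its change in bond order at the transition state of the carbon to dipole sulfur path, and S6-C3 stands at 25% of its change in bond order.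

How high are these two saddle points? You need the convention here: read every energy as electronic energy at ωB97M-V/def2-TZVP on geometries from B3LYP-D3(BJ)/def2-SVP in the gas phase unless the sentence names something else, and every barrier as measured from the separated molecules. Side by side, going from the carbon to dipole sulfur path to the carbon to dipole carbon path raises the barrier in electronic energy above the separated molecules at ωB97M-V/def2-TZVP//B3LYP-D3(BJ)/def2-SVP in the gas phase by 8.8 kcal/mol, from 7.4 kcal/mol to 16.2 kcal/mol. The carbon to dipole sulfur path is favoured over the carbon to dipole carbon path, of the paths computed. And the two products? The reaction energy in electronic energy between the separate, relaxed molecules of the two sides at ωB97M-V/def2-TZVP//B3LYP-D3(BJ)/def2-SVP in the gas phase on the carbon to dipole sulfur path, -35.8 kcal/mol, is lower than that on the carbon to dipole carbon path, -23.7 kcal/mol. Now turn to the level used for the geometries: the barrier in electronic energy above the separated molecules at B3LYP-D3(BJ)/def2-SVP in the gas phase on the carbon to dipole sulfur path, 2.1 kcal/mol, is lower than that on the carbon to dipole carbon path, 13.9 kcal/mol.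

What sets the two transition states apart? Begin with their place along each path. The transition state of the carbon to dipole sulfur path is early, and the transition state of the carbon to dipole carbon path is central. Next, where does the sulfur stand? The charge on S6 at the transition state of the carbon to dipole carbon path, 0.27 e, is more positive than that at the transition state of the carbon to dipole sulfur path, -0.03 e. Look then at the carbonyl pair. On these two atoms you find C3 with a charge of 0.28 e at the transition state of the carbon to dipole sulfur path and O5 with a charge of -0.40 e. Beside them stand C3 with a charge of 0.24 e at the transition state of the carbon to dipole carbon path and O5 with a charge of -0.46 e. Then the dipole carbon itself. The charge on C7 at the transition state of the carbon to dipole sulfur path, 0.08 e, is more positive than that at the transition state of the carbon to dipole carbon path, -0.02 e. Does the barrier go along with the charge on C7 at the transition state?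

In this pair the lower barrier in electronic energy above the separated molecules at ωB97M-V/def2-TZVP//B3LYP-D3(BJ)/def2-SVP in the gas phase goes with the more positive charge on C7 at the transition state.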